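`C1CC([S@:4]([CH2:3][CH:2]=[CH2:7])=[O:1])C1`

A cyclobutyl ring, the oxygen O1 and an allyl chain, bound through its methylene carbon C3, sit on the sulfur S4 of the sulfoxide, and S4 is drawn as a stereocentre: `C1CC([S@:4]([CH2:3][CH:2]=[CH2:7])=[O:1])C1>>C1CC([S:4][O:1][CH2:7][CH:2]=[CH2:3])C1`. The step drawn here, read from left to right, is a [2,3]-sigmatropic rearrangement of an allylic sulfoxide or selenoxide (the Mislow-Evans type). In the reactant `[CH2:7]=[CH:2][CH2:3][S@:4](=[O:1])C1CCC1`, O1 is doubly bonded to S4, and C3 carries C2, a carbon with one hydrogen that is double-bonded to the terminal methylene carbon C7. The product `[CH2:3]=[CH:2][CH2:7][O:1][S:4]C1CCC1` is an allyl sulfenate ester, in which S4 has two neighbours, a ring carbon and O1, and no stereocentre is drawn. C7-O1 is the new bond on the product side, and C3-S4 is gone. S4-O1 drops to a single bond, C7-C2 drops to a single bond, and C2-C3 rises to a double bond. C7 now bears the oxygen, and C3 is the terminal methylene carbon. At the transition state, O1, S4, C3, C2 and C7 form a ring of five atoms. Reaction energies are differences between the reactant and the product, each at its lowest located minimum; electronic energies in the gas phase are used throughout; the geometries come from B3LYP-D3(BJ)/def2-SVP and stay the same at both levels. This step's reaction energy is -7.2 kcal/mol at B3LYP-D3(BJ)/def2-SVP and 4.5 kcal/mol at B3LYP-D3(BJ)/def2-TZVP: the reaction energy shifts by +11.7 kcal/mol; the reaction energy's sign turns between the two levels. For this class (139 counted steps), the median shift is +11.6 kcal/mol and eight of ten fall between +6.5 kcal/mol and +13.0 kcal/mol; this step is among those counted and lies inside that span. For a further step of this class, add 11.6 kcal/mol to the value at B3LYP-D3(BJ)/def2-SVP, and the result estimates its reaction energy at B3LYP-D3(BJ)/def2-TZVP, give or take 5.1 kcal/mol, that span's farthest reach from its median; the margin is on the shift between the two levels alone, not on how accurate either level is. On this step: -7.2 kcal/mol plus 11.6 kcal/mol gives 4.4 kcal/mol; the calculation at B3LYP-D3(BJ)/def2-TZVP has 4.5 kcal/mol; the difference, 0.1 kcal/mol, is inside the margin.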